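`c1ccc([N-:5][N+:3]#[CH:1])cc1.FC(F)(F)C[C:4]#[CH:2]`

As drawn, the two reactions share one partner, `[CH:1]#[N+:3][N-:5]c1ccccc1`. Its terminal carbon C1 carries a hydrogen and is triply bonded to the central nitrogen N3, which bears the formal positive charge, while N5 bears the formal negative charge and the phenyl ring. The other partner in each case is a terminal alkyne: C2 carries a hydrogen and C4 carries a methylene group. Nothing but the group on that methylene differs. In one member the methylene bears the trifluoromethyl group, as in `C#CCC(F)(F)F`; in the other it bears the trifluoromethoxy group, as in `C#CCOC(F)(F)F`, where an oxygen stands between the methylene and the fluorinated carbon.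

The trifluoromethyl reaction is drawn as `c1ccc([N-:5][N+:3]#[CH:1])cc1.FC(F)(F)C[C:4]#[CH:2]>>FC(F)(F)C[c:4]1[n:5](-c2ccccc2)[n:3][cH:1][cH:2]1`, and the trifluoromethoxy reaction as `c1ccc([N-:5][N+:3]#[CH:1])cc1.FC(F)(F)OC[C:4]#[CH:2]>>FC(F)(F)OC[c:4]1[n:5](-c2ccccc2)[n:3][cH:1][cH:2]1`. In both, two bonds form, C1-C2 and N5-C4, and a ring of five atoms closes through C1, C2, C4, N5 and N3, with the phenyl ring on N5 and the substituted methylene on C4.

Where, then, does the change sit relative to the reacting atoms? C4 gains a bond, the methylene is its direct neighbour, and the varied group stands one position beyond that methylene. Two questions are open. Does a change at this distance from the forming bonds reach the barrier at all? And does it show in the way the bonds are made at the transition state?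

For the energies, the level is ωB97M-V/def2-TZVP//B3LYP-D3(BJ)/def2-SVP in the gas phase, the energies are given in electronic energy and a barrier is counted from the separated molecules, unless something else is named. Read along the series, from the trifluoromethyl member to the trifluoromethoxy member the barrier in electronic energy above the separated molecules at ωB97M-V/def2-TZVP//B3LYP-D3(BJ)/def2-SVP in the gas phase goes down by 1.3 kcal/mol, from 6.6 kcal/mol to 5.3 kcal/mol.

Next comes the transition state of each member. Here, by bond order is meant the Wiberg bond order in the IAO basis, at B3LYP-D3(BJ)/def2-SVP. C4 carries the methylene. The bond to ask about is therefore N5-C4: how far has it come in each member? Then C1-C2, which joins C2, the neighbour of C4, to the partner common to both reactions: has it come as far in one member as in the other? And how evenly do the two new bonds change?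

Along the path, the transition state is early in both members. For the questions on the two bonds, the two members are about the same in the mean share of their change in bond order that the two forming bonds have made, the share of its change in bond order that C1-C2 has made, the share of its change in bond order that N5-C4 has made and the synchronicity, all at the transition state.

What remains is the end of the path, the ring with its side chain in place on C4. For the two products, the reaction energy in electronic energy between the separate, relaxed molecules of the two sides at ωB97M-V/def2-TZVP//B3LYP-D3(BJ)/def2-SVP in the gas phase for the trifluoromethyl member, -110.9 kcal/mol, is higher than that for the trifluoromethoxy member, -113.2 kcal/mol.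

One more pair of barriers closes the comparison, from the level that supplied the structures: the barrier in electronic energy above the separated molecules at B3LYP-D3(BJ)/def2-SVP in the gas phase for the trifluoromethoxy member, 1.5 kcal/mol, is lower than that for the trifluoromethyl member, 3.0 kcal/mol.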